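Both molecules, `C[C:6]1(CC(N)=O)[NH:2][O:4]1` and `CC(C)C[C:6]1(C)[NH:2][O:4]1`, are three-membered rings of C6, O4 and N2. In both, a methyl group sits on C6 and a hydrogen on N2. They differ in the second group on C6: a carbamoylmethyl group in one member, an isobutyl group in the other. The change therefore stands directly on a reacting atom. In both reactions C6-O4 breaks, the ring opens, and C6-N2 rises to a double bond. Each chain is joined to C6 through a methylene carbon, and beyond that carbon stand the amide group in one member and the branched carbon in the other.

From the structures one would expect charge to separate as the ring opens, with O4 taking up negative charge and C6 and N2 taking up positive charge. The forecaster reasoned that the electron-withdrawing amide group would on its own push the barrier up slightly. The isobutyl chain was expected to be neutral on this score. The forecaster argued that the nitrogen-hydrogen bonds of the amide could reach O4. A contact with an oxygen gaining negative charge should be worth considerably more at the transition state than in the reactant. The forecaster judged that this stabilization would outweigh the inductive penalty. The forecaster concluded that the carbamoylmethyl member would have the lower barrier, and it judged the size of that margin in advance.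

For the energies that follow, the level is ωB97M-V/def2-TZVP//B3LYP-D3(BJ)/def2-SVP in the gas phase and the energies are given in electronic energy, unless something else is named; a barrier is counted from the minimum at the reactant end of the path. The blind forecast that the carbamoylmethyl member would have the lower barrier holds: the barrier in electronic energy above the minimum at the reactant end of the path at ωB97M-V/def2-TZVP//B3LYP-D3(BJ)/def2-SVP in the gas phase for the isobutyl member, 44.1 kcal/mol, is higher than that for the carbamoylmethyl member, 40.0 kcal/mol. Turning to the difference between the two members, the barrier in electronic energy above the minimum at the reactant end of the path at ωB97M-V/def2-TZVP//B3LYP-D3(BJ)/def2-SVP in the gas phase of the carbamoylmethyl member lies 4.1 kcal/mol below that of the isobutyl member. The blind forecast of 2.0 kcal/mol for the gap by which the carbamoylmethyl member would lie below the other, both barriers taken in electronic energy above the minimum at the reactant end of the path at ωB97M-V/def2-TZVP//B3LYP-D3(BJ)/def2-SVP in the gas phase, came out 2.1 kcal/mol too small.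

The varied group stands on C6. The bond to look at in each transition state is C6-O4, and then the charges at its two ends. By bond order is meant the Wiberg bond order in the IAO basis, by charge the IAO charge, at B3LYP-D3(BJ)/def2-SVP. The two members are about the same in the share of its change in bond order that C6-O4 has made, the charge on C6 and the charge on O4, all at the transition state. Along the reaction path, the transition state is late in both members.

At the far end of the path stand `C/[C:6](CC(N)=O)=[NH+:2]/[O-:4]` and `C/[C:6](CC(C)C)=[NH+:2]/[O-:4]`, each with a positive N2 doubly bound to C6 and a negative O4. For this end of the step, the reaction energy in electronic energy between the minima at the two ends of the path at ωB97M-V/def2-TZVP//B3LYP-D3(BJ)/def2-SVP in the gas phase for the isobutyl member, -5.2 kcal/mol, is higher than that for the carbamoylmethyl member, -7.9 kcal/mol. A second pair of barriers comes from the method used for the geometries: the carbamoylmethyl member has a barrier of 36.7 kcal/mol in electronic energy above the minimum at the reactant end of the path at B3LYP-D3(BJ)/def2-SVP in the gas phase for the carbamoylmethyl member, and the isobutyl member has a barrier of 41.1 kcal/mol in electronic energy above the minimum at the reactant end of the path at B3LYP-D3(BJ)/def2-SVP in the gas phase for the isobutyl member.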